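What path does the step `[cH:3]1[cH:10][n:11][n:6][cH:8][n:2]1.COC(=O)O[CH:9]=[CH2:5]>>COC(=O)O[C@H:9]1[C@@H:8]2[N:6]=[N:11][C@@H:10]([CH:3]=[N:2]2)[CH2:5]1` take, and how high is its barrier?

The partner `[cH:3]1[cH:10][n:11][n:6][cH:8][n:2]1` is a six-membered ring. In it, C8 stands between the nitrogens N6 and N2, while C10 stands between N11 and C3. In the partner `COC(=O)O[CH:9]=[CH2:5]`, C9 carries the carbonate oxygen and C5 is the terminal methylene end. Two bonds form, C10-C5 and C8-C9. C5-C9 drops to a single bond, and N11-N6 and C3-N2 each rise to a double bond. The step drawn here, read from left to right, is a Diels-Alder reaction of an azine with an alkene.

The forecaster reasoned that the ring nitrogens would leave the ring poor in electrons and that the oxygen on C9 would push electron density onto C5. It expected C10-C5 to run ahead of C8-C9, since C5 should be electron-rich and the carbonate oxygen should stabilise positive character at C9. The forecaster assumed that this oxygen would be too weak a donor to hold a zwitterion, so it expected a single stage through one saddle. For the barrier, the forecaster reasoned that the ring should be fairly reactive but that the acyl group would damp the carbonate oxygen. It expected the transition state to be central.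

For the path itself, unless something else is named, an energy here is an electronic energy at B3LYP-D3(BJ)/def2-SVP in the gas phase and a barrier is counted from the complex of the two partners. By bond order is meant the Wiberg bond order in the IAO basis. In the calculation, the atoms to watch are C10, C5, C8 and C9: once 3% of the stretch of the path in which the bonds change lies behind, the electronic energy at B3LYP-D3(BJ)/def2-SVP in the gas phase has come to 10.1 kcal/mol above the complex of the two partners; C10-C5 measures 2.58 Å (bond order 0.06), C8-C9 measures 2.65 Å (0.05).

Where does the transition state lie? The transition state lies at 54% of the stretch of the path in which the bonds change. The blind forecast that the transition state would be central holds: early or late is judged here by the bond orders: on average the two forming bonds have come 44% of their way at the transition state (early under 40%, late over 60%), which makes it central; the place on the way, in per cent of the stretch, is a second measure.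

How high is the transition state? The calculation finds a barrier that comes to 26.6 kcal/mol above the complex of the two partners, in electronic energy at ωB97M-V/def2-TZVP//B3LYP-D3(BJ)/def2-SVP in the gas phase. Next to it stands a barrier that comes to 25.1 kcal/mol above the complex of the two partners, in electronic energy at B3LYP-D3(BJ)/def2-SVP in the gas phase. The blind forecast of 23.0 kcal/mol for the barrier in electronic energy above the complex of the two partners at B3LYP-D3(BJ)/def2-SVP in the gas phase lies 2.1 kcal/mol under the calculated value.

Do C10-C5 and C8-C9 change together or one after the other? C10-C5 reaches half of its change at 54% of the stretch of the path in which the bonds change, and C8-C9 reaches half of its change at 62% of that stretch. As to the sequence, the blind forecast that C10-C5 would change before C8-C9 along the path has the numbers leaning in its favour: they put C10-C5 ahead, though not by enough on every measure for a firm call.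

Does the path pass through an intermediate? The forecast that the path would run in one stage holds: the path runs in one stage.

On the descent, C10 with C5 and C8 with C9 remain the pairs to read: once 75% of the stretch of the path in which the bonds change lies behind, the electronic energy at B3LYP-D3(BJ)/def2-SVP in the gas phase has come to 17.3 kcal/mol above the complex of the two partners; C10-C5 measures 1.80 Å (bond order 0.76), C8-C9 measures 2.01 Å (0.63). From the point at 75% of that stretch the energy has 23.8 kcal/mol yet to fall to the minimum at the product end of the path. The step comes with a reaction energy of -6.5 kcal/mol between the minima at the two ends of the path, in electronic energy at B3LYP-D3(BJ)/def2-SVP in the gas phase. B3LYP-D3(BJ)/def2-SVP puts this step's reaction energy too high: on the same geometries ωB97M-V/def2-TZVP gives -12.9 kcal/mol.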